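We begin with what the forecaster could see: the structures, the bonds that change, the level, the medium and the question, with no number of the calculation in view. Let us put the step on the board: `C[c:3]1[n:10][cH:5][cH:8][n:2][n:11]1.CC(=O)O[CH:6]=[CH2:4]>>CC(=O)O[C@@H:6]1[C@H:8]2[CH:5]=[N:10][C@:3](C)([N:11]=[N:2]2)[CH2:4]1`. The step drawn here, read from left to right, is a Diels-Alder reaction of an azine with an alkene. Partner A is `C[c:3]1[n:10][cH:5][cH:8][n:2][n:11]1`, which bears N2, C3, C5, C8, N10 and N11, and partner B is `[CH2:4]=[CH:6]OC(C)=O`, which bears C4 and C6.

Partner A is a six-membered ring with three nitrogens. C3 carries the methyl group and sits between N10 and N11, while C8 is bonded to N2 and C5. On partner B, C6 carries the ester oxygen and C4 is the methylene end. Two bonds form, C3-C4 and C8-C6. In the product N11-N2 is drawn as a double bond, and so is N10-C5, while C4-C6 has dropped from a double to a single bond.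

Now the forecaster's line of thought. The forecaster reasoned that the ester oxygen would make the alkene of partner B electron-rich, and that this would suit the low-lying acceptor orbital of partner A. It reasoned that C4 should be the nucleophilic end and should attack the electrophilic C3 between its two nitrogens. The forecaster expected C3-C4 to form ahead of C8-C6. It thought the oxygen-bearing C6 and contact with the ester group would hold C8-C6 back. It guessed a length for each bond at the saddle point, with C3-C4 the shorter of the two. The forecaster thought the methyl group on C3 would push the barrier up somewhat, and it judged that the orbital match would offset part of the cost. It guessed one figure for the electronic barrier above the complex of the two partners. The forecaster reasoned that one bond would be well formed and the other barely formed at the saddle point, and it concluded that the transition state would be early.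

Now the calculation, starting with the path: the path runs in one stage. We go to the saddle point and read the two new contacts one at a time. The optimised structure has C3-C4 at 2.04 Å at the transition state. The forecast of 2.20 Å for C3-C4 came out 0.16 Å too long. The other new bond is C8-C6 at 2.19 Å. The forecast of 2.70 Å for C8-C6 came out 0.51 Å too long.

Lengths give us one view, and bond orders give us another, so we fix the convention on the board: charges are IAO charges and bond orders are Wiberg bond orders in the IAO basis, at B3LYP-D3(BJ)/def2-SVP. The pair being made shows C3-C4 with a bond order of 0.46 at the transition state and C8-C6 with a bond order of 0.37. Inside the ring of partner A we read N11-N2 with a bond order of 1.65 and N10-C5 with a bond order of 1.64. Its neighbouring ring bonds show C3-N11 with a bond order of 1.16, N2-C8 with a bond order of 1.23 and C3-N10 with a bond order of 1.19. We also have C5-C8 with a bond order of 1.21 and, on partner B, C4-C6 with a bond order of 1.41.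

How far has each new bond come? C3-C4 has made 48% of its change in bond order, and C8-C6 has made 39% of its change in bond order. On average the two forming bonds stand at 44% of their change in bond order. On the look of the saddle point, the blind forecast that the transition state would be early does not hold: this is a central transition state.

And how much charge crosses between the partners? Partner B has given up 0.11 e of charge at the transition state, and partner A has taken up 0.11 e of charge at the transition state.

Energies come next, and we write the convention down beside them: unless something else is named, an energy here is an electronic energy at ωB97M-V/def2-TZVP on geometries from B3LYP-D3(BJ)/def2-SVP in the gas phase, and a barrier is counted from the complex of the two partners. The step as a whole comes to a -12.3 kcal/mol reaction energy in electronic energy between the minima at the two ends of the path at ωB97M-V/def2-TZVP//B3LYP-D3(BJ)/def2-SVP in the gas phase. What does it cost to bend the partners into their saddle-point shapes? Partner A asks for 25.8 kcal/mol of electronic energy to distort partner A into its transition-state shape at B3LYP-D3(BJ)/def2-SVP in the gas phase. Partner B asks for 12.7 kcal/mol of electronic energy to distort partner B into its transition-state shape at B3LYP-D3(BJ)/def2-SVP in the gas phase. Against these stands an electronic interaction energy of -21.7 kcal/mol between the two distorted partners at the transition state at B3LYP-D3(BJ)/def2-SVP in the gas phase. The 25.8 kcal/mol of electronic energy to distort partner A, the 12.7 kcal/mol of electronic energy to distort partner B and the electronic interaction energy of -21.7 kcal/mol between them add up to the barrier of 16.8 kcal/mol in electronic energy above the separated molecules at B3LYP-D3(BJ)/def2-SVP in the gas phase.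

We close the board with the climb from the complex, where the calculation arrives at a barrier in electronic energy above the complex of the two partners at ωB97M-V/def2-TZVP//B3LYP-D3(BJ)/def2-SVP in the gas phase that comes to 26.8 kcal/mol. The blind forecast of 22.0 kcal/mol for the barrier in electronic energy above the complex of the two partners at ωB97M-V/def2-TZVP//B3LYP-D3(BJ)/def2-SVP in the gas phase came out 4.8 kcal/mol too low.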